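The forecaster could see the two drawn structures, the list of bonds that change, and the method and medium to be used; no energy, length or bond order was available to it. The reactant `O=[C:1](O)[CH2:4][C:5]#[CH:2]` carries a carboxyl group whose carbon C1 is bonded to the methylene carbon C4. C4 is joined to C5, and C5 is joined by a triple bond to the terminal carbon C2. In the product `O=[C:1](O)[CH:2]=[C:5]=[CH2:4]` the carboxyl carbon stands on C2 and the chain has become an allene. Read off the drawings, C4-C1 breaks and C1-C2 forms, while C4-C5 rises to a double bond and C5-C2 drops to a double bond. The migrating carbon and the three chain carbons are the atoms involved, and they make up a ring of four atoms at the saddle point.

The forecaster pictured the carboxyl carbon bridging both chain ends, and it reasoned that partial bonds to both termini would persist throughout. It argued that such a passage should be costly, since the migrating carbon would be gripped only by two stretched partial bonds and the orbital overlap should be poor. The forecaster thought that the carbonyl group could take up some electron density from the chain and that this would ease the passage somewhat. It expected the energy change of the step to be close to zero, since the cost of turning alkyne into allene should be repaid in part by conjugation with the carboxyl group. From this balance and the symmetric look of the bridge, the forecaster concluded that the transition state would be central and that both partial bonds would be long. It guessed that the breaking bond would be the shorter of the two, since the terminal alkyne carbon should keep the incoming carbon at a greater distance.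

The geometry comes before the energy. The optimised saddle point has a single imaginary frequency of 695i cm-1, and it shows C1-C2 measuring 2.14 Å at the transition state. The forecast of 2.15 Å for C1-C2 was 0.01 Å too long, which counts as a hit. The bond to the methylene carbon starts as C4-C1 measuring 1.54 Å at the reactant end of the path, and the saddle point has C4-C1 measuring 2.18 Å at the transition state. On this second distance, the forecast of 2.05 Å for C4-C1 was 0.13 Å too short, which counts as a hit.

How far have the two bonds come in terms of electrons? A convention is needed here: by bond order is meant the Wiberg bond order in the IAO basis, by charge the IAO charge, at B3LYP-D3(BJ)/def2-SVP. On that scale C1-C2 has covered 26% of the way to its product bond order at the transition state, whereas C4-C1 has covered 72% of the way to its product bond order. In the calculation the two forming and breaking bonds have made 49% of their change in bond order on average. As to where the saddle point lies on the path, the blind forecast that the transition state would be central holds: the transition state is central.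

The height of the saddle point remains. For the energies, unless something else is named, an energy here is an electronic energy at ωB97M-V/def2-TZVP on geometries from B3LYP-D3(BJ)/def2-SVP in the gas phase, and a barrier is counted from the minimum at the reactant end of the path. The step as a whole has a reaction energy in electronic energy between the minima at the two ends of the path at ωB97M-V/def2-TZVP//B3LYP-D3(BJ)/def2-SVP in the gas phase that comes to -3.7 kcal/mol. At this level the step lies further downhill than the forecaster's guess of an energy change close to zero. The climb to the four-membered arrangement comes out as a barrier of 80.7 kcal/mol in electronic energy above the minimum at the reactant end of the path at ωB97M-V/def2-TZVP//B3LYP-D3(BJ)/def2-SVP in the gas phase. For this quantity the blind forecast of 55.0 kcal/mol for the barrier in electronic energy above the minimum at the reactant end of the path at ωB97M-V/def2-TZVP//B3LYP-D3(BJ)/def2-SVP in the gas phase was 25.7 kcal/mol too low.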